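In `O=C[C:7]([CH:1]=[CH2:8])=[CH2:3].C[C:2](c1ccccc1)=[S:6]>>C[C@:2]1(c2ccccc2)[CH2:3][C:7](C=O)=[CH:1][CH2:8][S:6]1`, the bonds to be made are C3-C2 and C8-S6. Two bonds form, and no atom leaves either molecule. To make room for them, drawn double bonds give way. C2-S6 drops to a single bond, C3-C7 drops to a single bond, and C1-C8 drops to a single bond. C7-C1 rises to a double bond. Walk round the product and the ring is plain to see: C2, C3, C7, C1, C8, S6 and back to C2, a ring of six atoms with sulfur as its one heteroatom.

The partner that stays the same in every member is `C[C:2](=[S:6])c1ccccc1`. Its C2 carries a methyl group and a phenyl ring, and S6 is double-bonded to C2. That methyl group is separate from the one that names a member. The diene is what changes. The formyl member starts from `C=CC(=C)C=O`, the methyl member from `C=CC(=C)C`, the cyano member from `C=CC(=C)C#N` and the methoxy member from `C=CC(=C)OC`.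

In all four the varied group stands on C7, an inner carbon of the diene. C7 takes part in neither new bond. Its neighbour C3 is the carbon that joins C2, and on the other side C1 lies between C7 and C8. In the product C7 is a ring atom of the double bond, with the group still attached. So the change sits one atom along from one reacting end and two atoms along from the other. At the transition state the reacting atoms form a ring of six atoms in each of the four members.

Sorted by the atom that ties the group to C7, the members fall into two sets. The formyl, methyl and cyano groups are bound through carbon, and the methoxy group through oxygen. Within the first set, the attached carbon has a double bond to oxygen in the formyl group and a triple bond to nitrogen in the cyano group, and it has single bonds alone in the methyl group.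

Anyone planning a run with these dienes wants answers to a few plain questions. How high is the climb for each group on C7? What else changes from member to member alongside it? And what does the transition state look like in each case?

For what comes, energies are given in electronic energy at ωB97M-V/def2-TZVP//B3LYP-D3(BJ)/def2-SVP in the gas phase and a barrier is counted from the separated molecules, unless something else is named. As computed, in rising order of the barrier in electronic energy above the separated molecules at ωB97M-V/def2-TZVP//B3LYP-D3(BJ)/def2-SVP in the gas phase: the formyl member, 10.3 kcal/mol, and the methoxy member, 11.1 kcal/mol, about the same; the methyl member, 12.2 kcal/mol, and the cyano member, 12.9 kcal/mol, about the same. Across the four members the calculation has a range of 2.6 kcal/mol between the lowest and the highest value of the barrier in electronic energy above the separated molecules at ωB97M-V/def2-TZVP//B3LYP-D3(BJ)/def2-SVP in the gas phase in the series.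

Now the reaction energy, the first quantity to lay beside those barriers. In the calculation, in rising order of the reaction energy in electronic energy between the separate, relaxed molecules of the two sides at ωB97M-V/def2-TZVP//B3LYP-D3(BJ)/def2-SVP in the gas phase: the formyl member, -43.6 kcal/mol; the cyano member, -40.5 kcal/mol; the methoxy member, -39.2 kcal/mol, and the methyl member, -39.1 kcal/mol, about the same. Does the reaction energy go along with the barrier here?

Among the four members, in two of the three pairs that differ in both, the lower barrier in electronic energy above the separated molecules at ωB97M-V/def2-TZVP//B3LYP-D3(BJ)/def2-SVP in the gas phase goes with the lower reaction energy between the separate, relaxed molecules of the two sides, in the other one with the higher: the two do not go one way together; in one further pair the barrier differs though the reaction energy does not.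

Next come the lengths of the new bonds at the transition state. For the bond between the two carbons, in rising order of the length of C3-C2 at the transition state: the methoxy member, 2.22 Å; the cyano member, 2.30 Å, and the formyl member, 2.30 Å, and the methyl member, 2.31 Å, about the same. At the sulfur end, in rising order of the length of C8-S6 at the transition state: the cyano member, 2.44 Å, and the formyl member, 2.47 Å, and the methyl member, 2.47 Å, about the same; the methoxy member, 2.51 Å.

Lengths aside, there is a second measure to look at: by bond order is meant the Wiberg bond order in the IAO basis, at B3LYP-D3(BJ)/def2-SVP. How far have the two new bonds come at the transition state? By the calculation, the two forming bonds have made 34% of their change in bond order on average at the transition state of the formyl member, and the two forming bonds have made 35% of their change in bond order on average at the transition state of the methyl member. With the cyano and methoxy groups on C7, the two forming bonds have made 36% of their change in bond order on average at the transition state of the cyano member, and the two forming bonds have made 36% of their change in bond order on average at the transition state of the methoxy member. Along the path, the transition state is early in all four members.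

For the formyl and methyl groups, which of the two new bonds has come further? In these optimised structures, C8-S6 and C3-C2 are about equally far along at the transition state of the formyl member, and C8-S6 and C3-C2 are about equally far along at the transition state of the methyl member.

And how evenly do the two new bonds change? The calculation has a synchronicity of 0.93 at the transition state of the formyl member and a synchronicity of 0.95 at the transition state of the methyl member. Beside these stand a synchronicity of 0.92 at the transition state of the cyano member and a synchronicity of 0.94 at the transition state of the methoxy member.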